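How far does the barrier of this hydrogen shift depend on which of two kinds of calculation you take, and what should I allow for on the next step of its kind?

Take the drawing as it stands, with the groups on the reacting atoms in view: `C#C[CH2:5][NH:9][CH:4]=O>>C#C[CH-:5][NH2+:9][CH:4]=O`. The bonds that change in this step: a hydrogen-nitrogen bond forms and a carbon-hydrogen bond breaks; the members of its class, steps that start from one molecule, drawn from two public data sets and recomputed here, share this pattern. Membership goes by the changing bonds and by which of them share an atom, not by what else the molecule bears; the largest member has 9 non-hydrogen atoms.

The reactant is a formamide. N9 is a secondary amide nitrogen, bonded to C5, to the formyl carbon C4 and to one hydrogen. C4 carries a doubly bonded oxygen and a hydrogen of its own. C5 is a methylene carbon standing between N9 and an ethynyl group, and the triple bond of that group is attached directly to C5. Of the two hydrogens on C5, the one named H5 is the one that travels, and its destination is N9, the direct neighbour of C5. C5-H5 breaks and N9-H5 forms. In the product, N9 bears two hydrogens and a formal positive charge, while C5 bears one hydrogen and a formal negative charge, and the molecule as a whole is neutral.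

On geometries from B3LYP-D3(BJ)/def2-SVP throughout: electronic energies in the gas phase, with barriers from the minimum at the reactant end of the path. From B3LYP/def2-SVP to B3LYP-D3(BJ)/def2-SVP this step's barrier goes from 87.2 kcal/mol to 86.8 kcal/mol: by -0.4 kcal/mol. That move has a median of -0.2 kcal/mol in its class (223 steps computed alike) and runs from -0.6 kcal/mol to +0.2 kcal/mol in eight of ten: this step lies inside that span. The class's median move is small, -0.2 kcal/mol, so it is the allowance that counts; the barrier at B3LYP-D3(BJ)/def2-SVP of a next step computed alike is estimated by its barrier at B3LYP/def2-SVP with the class's median added, give or take 0.4 kcal/mol: of the steps counted, eight of ten or more bear that out. This step itself: 87.2 kcal/mol at B3LYP/def2-SVP against 86.8 kcal/mol at B3LYP-D3(BJ)/def2-SVP, 0.4 kcal/mol apart; with the median added 87.0 kcal/mol, 0.2 kcal/mol apart: within the allowance. This step belongs to the 223 steps counted.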